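`O=C(c1cc[c:7](-[c:4]2[n:3][o:6][c:5](=O)[o:8]2)o1)C(F)(F)F`

How high is the barrier of the step below, and which numbers can be quoted for its one saddle point?

The reactant is a furan ring with a substituent on each of the two carbons next to its ring oxygen. One of these carbons holds a carbonyl group that bears a trifluoromethyl group. The other, C7, holds C4 of a five-membered ring built from C4, N3, O6, C5 and O8. In that ring C4 is double-bonded to N3, N3 is joined to O6, and C5, between O6 and O8, carries an exocyclic carbonyl oxygen. The step as drawn is `O=C(c1cc[c:7](-[c:4]2[n:3][o:6][c:5](=O)[o:8]2)o1)C(F)(F)F>>O=C(c1cc[c:7]([N:3]=[C:4]=[O:8])o1)C(F)(F)F.O=[C:5]=[O:6]`. Comparing the two sides, C7-N3 forms, while C7-C4, N3-O6 and C5-O8 break. C7 thus changes partners, from C4 to N3, and the five-membered ring comes apart into two fragments: N3, C4 and O8 stay on the furan as a chain, and C5 leaves with O6 and its carbonyl oxygen as carbon dioxide. C4-O8 rises to a double bond, and so does O6-C5. The carbonyl group with its trifluoromethyl group keeps all its bonds as drawn.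

The step drawn here, read from left to right, is a loss of carbon dioxide from a dioxazolone to an isocyanate (the Lossen type).

Three questions stay open. How high is the saddle point above the reactant? From which minimum is that height counted? How far does it move when the same geometries are taken to other levels?

One molecule reacts here, so the count begins on that molecule alone. Energies are given in electronic energy at ωB97M-V/def2-TZVP//B3LYP-D3(BJ)/def2-SVP in the gas phase and a barrier is counted from the reactant at its lowest located minimum, unless something else is named. The calculation gives the step a barrier of 43.6 kcal/mol in electronic energy above the reactant at its lowest located minimum at ωB97M-V/def2-TZVP//B3LYP-D3(BJ)/def2-SVP in the gas phase.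

The path offers a starting point of its own, the minimum at its reactant end. The step then shows a barrier of 43.3 kcal/mol in electronic energy above the minimum at the reactant end of the path at ωB97M-V/def2-TZVP//B3LYP-D3(BJ)/def2-SVP in the gas phase.

Now the level of theory, with the structures held fixed and only the energy evaluated anew. On the geometries optimised at B3LYP-D3(BJ)/def2-SVP, the saddle point's and those of the minima on both sides, the barrier in electronic energy above the reactant at its lowest located minimum in the gas phase comes to 41.1 kcal/mol at B3LYP-D3(BJ)/def2-SVP, 48.5 kcal/mol at M06-2X/def2-TZVP, 48.5 kcal/mol at PBE0-D3(BJ)/def2-SVP, 46.0 kcal/mol at PBE0-D3(BJ)/def2-TZVP and 43.6 kcal/mol at ωB97M-V/def2-TZVP. Each of these can be set against the level that produced the geometries. For the first comparison, going from B3LYP-D3(BJ)/def2-SVP to M06-2X/def2-TZVP//B3LYP-D3(BJ)/def2-SVP, in electronic energy in the gas phase, raises the barrier, counted from the reactant at its lowest located minimum, by 7.4 kcal/mol. For the next, going from B3LYP-D3(BJ)/def2-SVP to PBE0-D3(BJ)/def2-SVP//B3LYP-D3(BJ)/def2-SVP, in electronic energy in the gas phase, raises the barrier, counted from the reactant at its lowest located minimum, by 7.4 kcal/mol. For a third, going from B3LYP-D3(BJ)/def2-SVP to PBE0-D3(BJ)/def2-TZVP//B3LYP-D3(BJ)/def2-SVP, in electronic energy in the gas phase, raises the barrier, counted from the reactant at its lowest located minimum, by 4.9 kcal/mol.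

Where does the step lead, once the isocyanate and carbon dioxide have formed?

The path ends with a reaction energy that comes to -47.5 kcal/mol in electronic energy between the minima at the two ends of the path at ωB97M-V/def2-TZVP//B3LYP-D3(BJ)/def2-SVP in the gas phase. The calculation also yields a reaction energy that comes to -53.0 kcal/mol in electronic energy between the minima at the two ends of the path at B3LYP-D3(BJ)/def2-SVP in the gas phase.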